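The reaction `CC(=O)[C:8]#[N+:4][N-:9]C.COC(=O)[C:5]#[N:2]>>COC(=O)[c:5]1[n:9](C)[n:4][c:8](C(C)=O)[n:2]1` requires two new bonds, C8-N2 and N9-C5. As drawn, from left to right, this step is a 1,3-dipolar cycloaddition of a nitrile imine to a nitrile. The nitrile imine is `C[N-:9][N+:4]#[C:8]C(C)=O`: C8 carries an acetyl group and is triple-bonded to N4, N4 carries the formal positive charge and is bonded to N9, and N9 carries the formal negative charge and a methyl group. The nitrile is `COC(=O)[C:5]#[N:2]`, methyl cyanoformate: C5 is triple-bonded to N2 and carries the ester group, and N2 is the terminal atom of the chain. Both reactants are open chains, and each is neutral overall. The new bond C8-N2 joins the carbon end of the nitrile imine to the nitrogen of the nitrile, and the new bond N9-C5 joins the nitrogen end to the carbon of the nitrile. The product is `COC(=O)[c:5]1[n:2][c:8](C(C)=O)[n:4][n:9]1C`, a triazole whose five-membered ring holds three nitrogen atoms and two carbon atoms. The ring runs N9, N4, C8, N2, C5 and closes on N9. No bond is gone outright: C8-N4 and N2-C5, triple bonds in the reactants, are ring bonds in the product. N9 is bonded to N4, C5 and its methyl group, while N2 and N4 carry no substituent, and neither formal charge remains. A reaction energy is the difference between the separate, relaxed molecules of the two sides; one set of geometries, optimised at B3LYP-D3(BJ)/def2-SVP, serves both levels; electronic energies in the gas phase are used throughout. At M06-2X/def2-TZVP this step's reaction energy is -89.8 kcal/mol; at ωB97M-V/def2-TZVP it is -92.2 kcal/mol; that is a shift of -2.4 kcal/mol. In this class, with 63 steps counted, the same change of level shifts the reaction energy by -2.6 kcal/mol in the median, by -3.4 kcal/mol to -1.9 kcal/mol in eight of ten; this step is among those counted and lies inside that span. As to a further step of the class, the estimate of the reaction energy at ωB97M-V/def2-TZVP is the value at M06-2X/def2-TZVP less 2.6 kcal/mol, usually to within 0.8 kcal/mol, that span's farthest reach from its median; the margin is on the shift between the two levels alone, not on how accurate either level is. Applied to this step, the rule turns -89.8 kcal/mol into -92.4 kcal/mol (less 2.6 kcal/mol); the value computed at ωB97M-V/def2-TZVP is -92.2 kcal/mol, a gap of 0.2 kcal/mol, inside the margin.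

How often such an estimate holds was counted on some computed cases of the class; for further cases it may hold less often.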